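We start at the reactant end of the path and write the whole step on the board: `CN(C)[CH2:4][CH2:9][Se@@:7](C)=[O:5]>>CN(C)[CH:4]=[CH2:9].C[Se:7][OH:5]`. On the left stands a single molecule, `CN(C)[CH2:4][CH2:9][Se@@:7](C)=[O:5]`, and we take it atom by atom. A dimethylamino group hangs on C4. C4 carries two hydrogens, and one of them is the named H4. C4 is joined to C9, C9 is joined to Se7, and Se7 carries a methyl group and O5, drawn with a double bond. On the right stand two molecules, `C=CN(C)C` and `C[Se]O`. As drawn, from left to right, this step is a selenoxide syn elimination.

Now we lay the two sides against each other and read off what has to happen. H4-C4 breaks. C9-Se7 breaks. H4-O5 forms. C4-C9 rises to a double bond, and Se7-O5 drops to a single bond. Let us follow the atoms one at a time. H4 starts on C4 and finishes on O5. Se7 starts on C9 and finishes with its methyl group and O5, and O5 now bears the former H4. C4 keeps the dimethylamino group, and C9 keeps its two hydrogens. Every atom we named on the left appears again on the right.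

For the path we settle our conventions: energies are given in electronic energy at B3LYP-D3(BJ)/def2-SVP in the gas phase, unless something else is named, and a barrier is counted from the minimum at the reactant end of the path, and the bond orders are of Wiberg's kind, in the IAO basis. The path runs in one stage.

Where does the transition state lie? The transition state comes at 52% of the stretch of the path in which the bonds change. How high does the path stand there? The calculation gives a 19.1 kcal/mol barrier in electronic energy above the minimum at the reactant end of the path at B3LYP-D3(BJ)/def2-SVP in the gas phase. Beside it we write a 27.6 kcal/mol barrier in electronic energy above the minimum at the reactant end of the path at ωB97M-V/def2-TZVP//B3LYP-D3(BJ)/def2-SVP in the gas phase.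

How far have H4-O5, H4-C4 and C9-Se7 come at the transition state? The three forming and breaking bonds have made 43% of their change in bond order at the transition state, on average: by that measure (under 40% early, over 60% late) it is central; where it lies on the way, in per cent of the stretch, is another measure. Let us look at H4, standing between C4 and O5, and at Se7 on C9. 52% into the stretch of the path in which the bonds change, the electronic energy at B3LYP-D3(BJ)/def2-SVP in the gas phase stands at 19.1 kcal/mol above the minimum at the reactant end of the path; H4-O5 is 1.36 Å long (bond order 0.35), H4-C4 is 1.29 Å long (0.53), C9-Se7 is 2.49 Å long (0.45).

Next on the path we keep our eyes on the same three bonds, H4-O5, H4-C4 and C9-Se7. 94% into that stretch the energy stands at -0.6 kcal/mol; H4-O5 is 0.99 Å long (bond order 0.79), H4-C4 is 1.88 Å long (0.07), C9-Se7 is 2.70 Å long (0.10).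

At 94% of that stretch the path is not yet at its end: the energy there lies 16.7 kcal/mol above the minimum at the product end of the path. The step has a reaction energy in electronic energy between the minima at the two ends of the path at B3LYP-D3(BJ)/def2-SVP in the gas phase that comes to -17.3 kcal/mol.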